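`F[B-:1](F)([CH2:3][CH:6]=[CH2:4])[N+:9](C1CCC1)=[CH2:2]`

Bonds to make and break: C4-C2 has to form and C3-B1 has to break, in `F[B-:1](F)([CH2:3][CH:6]=[CH2:4])[N+:9](C1CCC1)=[CH2:2]>>F[B:1](F)[N:9](C1CCC1)[CH2:2][CH2:4][CH:6]=[CH2:3]`.

As drawn, from left to right, this step is a transfer of the allyl group from boron to the imine carbon within the adduct of an allylborane with an imine, over a ring of six, giving an aminoborane.

Reading the left side: B1 carries two fluorines, N9 and the allyl chain through C3. N9 carries the cyclobutyl group and is double bonded to the methylene carbon C2. The new bond goes to C4, the far end of the allyl chain, while boron lets go at C3, so the double bond has to move. C4-C6 drops to a single bond and C6-C3 rises to a double bond. N9-C2 drops to a single bond as well. B1-N9 is a single line on both sides of the drawing, so the structures leave that bond open.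

Questions to work through: how long are C4-C2 and C3-B1 at the saddle point? How far has each bond come there? What is happening around the rest of the ring? Does the path stop anywhere on its way? And how high is the climb?

Geometry goes first. The optimised saddle point has C4-C2 at 2.11 Å and C3-B1 at 1.81 Å at the transition state, and its ring of six reacting atoms is a chair. For the ends of the path, the new bond finishes with a C4-C2 distance of 1.54 Å at the product end of the path, and the breaking bond starts from a C3-B1 distance of 1.63 Å at the reactant end of the path.

Now progress, with one note on terms: by bond order is meant the Wiberg bond order in the IAO basis, by charge the IAO charge, at B3LYP-D3(BJ)/def2-SVP. In the calculation, C4-C2 stands at 42% of its change in bond order at the transition state, and C3-B1 stands at 31% of its change in bond order. Averaging the pair, the two forming and breaking bonds have made 37% of their change in bond order on average; the step has a synchronicity of 0.85 at the transition state. On placing the saddle point along the path, the transition state is early.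

Around the allyl part of the ring, the structure has a C6-C3 bond order of 1.30 at the transition state and a C4-C6 bond order of 1.48. On the nitrogen side there is an N9-C2 bond order of 1.42 and a B1-N9 bond order of 0.86.

What about the charge on C2, the carbon taking the new bond? The calculation has C2 with a charge of -0.06 e at the reactant end of the path and C2 with a charge of -0.09 e at the transition state.

Does anything stop on the way? Here the path runs in one stage.

Now the energies. For these, the level is ωB97M-V/def2-TZVP//B3LYP-D3(BJ)/def2-SVP in the gas phase, the energies are given in electronic energy and a barrier is counted from the minimum at the reactant end of the path, unless something else is named. The climb to the saddle point comes out as a barrier of 9.8 kcal/mol above the minimum at the reactant end of the path, in electronic energy at ωB97M-V/def2-TZVP//B3LYP-D3(BJ)/def2-SVP in the gas phase. The step ends with a reaction energy of -23.5 kcal/mol between the minima at the two ends of the path, in electronic energy at ωB97M-V/def2-TZVP//B3LYP-D3(BJ)/def2-SVP in the gas phase.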